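In `COC(=O)C[C:9]([CH2:2][CH2:4][CH:7]=[CH2:8])=[CH2:6]` the reacting carbons are C9, C2, C4, C7, C8 and C6. C9 alone among them bears a group outside that set: a methylene that leads on to the methyl ester. C6 and C8 are terminal methylene ends of double bonds, C7 is a methine, and C2 and C4 are the two saturated carbons between the alkenes. As drawn, C8-C6 forms and C4-C2 breaks. C7-C4 and C2-C9 rise to double bonds, while C8-C7 and C9-C6 drop to single bonds. The six reacting atoms form a ring at the transition state, in a chair shape. The product `C=CCCC(=C)CC(=O)OC` is written with the same string as the reactant.

The forecaster reasoned that both sides are the same compound, so that the reaction energy should vanish. For the barrier, the forecaster argued that two carbon-carbon bonds are partly made and partly broken and that the cyclic array would repay only part of that cost. It reasoned that the alkyl group on C9 should help slightly, and that the ester would count for almost nothing because it stands removed from the reacting atoms.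

As a convention, energies are given in electronic energy at ωB97M-V/def2-TZVP//B3LYP-D3(BJ)/def2-SVP in the gas phase, unless something else is named, and a barrier is counted from the reactant at its lowest located minimum. For the saddle point the calculation finds a barrier of 37.9 kcal/mol in electronic energy above the reactant at its lowest located minimum at ωB97M-V/def2-TZVP//B3LYP-D3(BJ)/def2-SVP in the gas phase. On the height of the climb, the blind forecast of 33.5 kcal/mol for the barrier in electronic energy above the reactant at its lowest located minimum at ωB97M-V/def2-TZVP//B3LYP-D3(BJ)/def2-SVP in the gas phase lies 4.4 kcal/mol under the calculated value. The blind forecast of 0.0 kcal/mol for the reaction energy in electronic energy between the separate, relaxed molecules of the two sides at ωB97M-V/def2-TZVP//B3LYP-D3(BJ)/def2-SVP in the gas phase is exactly the calculated value and counts as a hit.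

The same saddle point can be quoted in other kinds of energy. Taking the vibrational ground state into account, going from electronic energy to electronic energy with zero-point energy at B3LYP-D3(BJ)/def2-SVP in the gas phase moves the barrier, counted from the reactant at its lowest located minimum, by 0.8 kcal/mol, which counts as about the same. One step further, going from electronic energy to enthalpy at B3LYP-D3(BJ)/def2-SVP in the gas phase lowers the barrier, counted from the reactant at its lowest located minimum, by 1.4 kcal/mol. With entropy included, going from electronic energy to free energy (harmonic, 1 atm) at B3LYP-D3(BJ)/def2-SVP in the gas phase moves the barrier, counted from the reactant at its lowest located minimum, by 0.9 kcal/mol, which counts as about the same. In the treatment of low modes after Grimme, the entropy of each vibration lies between that of a harmonic oscillator and that of a free rotor, closer to the rotor the softer the vibration, while zero-point energy and enthalpy stay harmonic. With that treatment, going from electronic energy to free energy (low modes after Grimme, 1 atm) at B3LYP-D3(BJ)/def2-SVP in the gas phase moves the barrier, counted from the reactant at its lowest located minimum, by 0.3 kcal/mol, which counts as about the same. At the other standard state the computed result is a barrier of 38.2 kcal/mol in free energy (low modes after Grimme, 1 M) above the reactant at its lowest located minimum at ωB97M-V/def2-TZVP//B3LYP-D3(BJ)/def2-SVP in the gas phase.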